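Bonds to make and break in `C/[C:4](=[CH:10]/[CH:8]=[CH:7]\[CH:9]=[CH2:11])[CH2:2]c1ccccc1>>C[C:4](/[CH:10]=[CH:8]\[CH:7]=[CH:9]/[CH3:11])=[CH:2]\c1ccccc1`: H2-C11 forms, H2-C2 breaks. As drawn, from left to right, this step is a [1,7]-sigmatropic hydrogen shift.

The reactant is an open-chain conjugated triene carrying a benzyl group. Its carbon chain runs C2, C4, C10, C8, C7, C9, C11: seven carbons, with H2 on C2 at one end. C2 is a methylene carbon. It bears the phenyl ring, H2 and a second hydrogen, and a single bond joins it to C4. C4 bears a methyl group and opens the triene: the double bonds are C4-C10, C8-C7 and C9-C11, with the single bonds C10-C8 and C7-C9 between them. C11 is the terminal methylene at the other end of the chain, bonded to C9 and to two hydrogens. C10, C8, C7 and C9 each bear one hydrogen, so among the carbons between C2 and C11 a substituent stands on C4 alone.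

H2 leaves C2 and ends up on C11, and every carbon-carbon bond of the chain changes its drawn order. C2-C4 rises to a double bond, C10-C8 rises to a double bond, and C7-C9 rises to a double bond. C4-C10 drops to a single bond, C8-C7 drops to a single bond, and C9-C11 drops to a single bond.

The product is again a triene. C2 is now an alkene carbon bearing the phenyl ring and one hydrogen, and C11 is now a methyl carbon on C9, bearing the former H2 and its two original hydrogens.

On geometries from B3LYP-D3(BJ)/def2-SVP throughout: electronic energies in the gas phase, with barriers from the reactant at its lowest located minimum. This step's barrier reads 27.1 kcal/mol at M06-2X/def2-TZVP and 28.5 kcal/mol at ωB97M-V/def2-TZVP, a move by +1.4 kcal/mol. Eight of ten of the 151 steps of its class computed alike show a move between +1.0 kcal/mol and +1.9 kcal/mol, with a median of +1.4 kcal/mol: this step lies inside that span. The barrier at M06-2X/def2-TZVP with the class's median added came within 0.5 kcal/mol of the barrier at ωB97M-V/def2-TZVP in eight of ten or more of these steps: allow for as much on a next step of the class. Held against this step: the sum, 28.5 kcal/mol, lies 0.0 kcal/mol from the barrier at ωB97M-V/def2-TZVP, 28.5 kcal/mol: inside the allowance.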